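The structures as drawn, `Brc1ccc([C:8]([CH:3]=[C:7]=[O:6])=[O:1])cc1.C[C:10]#[CH:5]>>C[c:10]1[c:7](=[O:6])[cH:3][c:8](-c2ccc(Br)cc2)[o:1][cH:5]1`, place a para-bromophenyl group on C8 and a methyl group on C10, while C3 and C5 each carry one hydrogen. As drawn, from left to right, this step is a [4+2] cycloaddition of an alpha-oxoketene with an alkyne to a 4H-pyran-4-one. In `[O:6]=[C:7]=[CH:3][C:8](=[O:1])c1ccc(Br)cc1`, C8 is a carbonyl carbon, double-bonded to O1 and single-bonded to the aryl ring and to C3. C3 is double-bonded to C7, and C7 is double-bonded to O6, which gives the ketene unit. The atoms O1, C8, C3 and C7 therefore form a chain of two double bonds joined by a single bond, with O1 and C7 at its ends. In `[CH:5]#[C:10]C`, a triple bond joins C5 and C10. C5 is the terminal carbon with its hydrogen, and C10 is the internal carbon with the methyl group.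

Two bonds form between the partners, and each joins an end of the chain to one alkyne carbon. O1-C5 forms at the hydrogen-bearing carbon, and C7-C10 forms at the methyl-bearing carbon. Within the chain, O1-C8 drops to a single bond, C3-C7 drops to a single bond, and C3-C8 rises to a double bond. C5-C10 goes from a triple bond to a double bond. O6-C7 is drawn double on both sides of the arrow.

New in `C[c:10]1[cH:5][o:1][c:8](-c2ccc(Br)cc2)[cH:3][c:7]1=[O:6]` is a six-membered ring of O1, C5, C10, C7, C3 and C8. O1 is now the ring oxygen, and C7 is a ring carbonyl carbon bearing O6.

Electronic energies in the gas phase, barriers from the separated molecules; both levels on geometries from B3LYP-D3(BJ)/def2-SVP. 16.3 kcal/mol at B3LYP-D3(BJ)/def2-SVP, 20.1 kcal/mol at B3LYP-D3(BJ)/def2-TZVP: this step's barrier moves by +3.8 kcal/mol between the two. Among the 47 steps of its class computed alike the median move is +3.4 kcal/mol; between +2.9 kcal/mol and +4.1 kcal/mol lie eight of ten: this step lies inside that span. What to allow for on a next step of this class computed alike: 0.7 kcal/mol around the barrier at B3LYP-D3(BJ)/def2-SVP with the class's median added, as in eight of ten or more of these steps. On this step itself 16.3 kcal/mol with the median added gives 19.7 kcal/mol, 0.4 kcal/mol from the 20.1 kcal/mol at B3LYP-D3(BJ)/def2-TZVP: within that allowance.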